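Which groups sit on the reacting atoms in `N#C/[CH:9]=[CH:8]/[CH:2]=[CH2:7].C[N:6]=[O:3]>>C[N:6]1[C@@H:9](C#N)[CH:8]=[CH:2][CH2:7][O:3]1`? The diene `N#C/[CH:9]=[CH:8]/[CH:2]=[CH2:7]` is a chain of four carbons, C9, C8, C2 and C7, with double bonds C9-C8 and C2-C7. A cyano group sits on C9, next to the chain's end. C8 and C2 each carry one hydrogen, and C7 is a methylene end. In nitrosomethane, `C[N:6]=[O:3]`, a methyl group sits on N6, and O3 is a terminal oxygen doubly bonded to N6.

The step drawn here, read from left to right, is a hetero-Diels-Alder reaction of a diene with a heterodienophile.

Which atoms meet? The two ends of the diene, C9 and C7, each take up one atom of the nitroso group. N6 meets C9, the end with the cyano group. O3 meets C7, the methylene end.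

Which bonds are new? Two bonds form: C9-N6 forms, and C7-O3 forms. No bond breaks as drawn.

Which bonds change their order? C9-C8 drops to a single bond, and C2-C7 drops to a single bond. C8-C2 rises to a double bond. N6-O3 drops to a single bond. The bonds within the cyano group and the methyl group stay as drawn.

What is new in the product `C[N:6]1[O:3][CH2:7][CH:2]=[CH:8][C@@H:9]1C#N`? It holds a six-membered ring with N6 and O3 as neighbours. N6 now bears the methyl group, C9 and O3. C9 bears the cyano group, one hydrogen, N6 and C8, and is drawn as a stereocentre. C7 is a methylene group bonded to O3.

Electronic energies in the gas phase, barriers from the separated molecules; both levels on geometries from B3LYP-D3(BJ)/def2-SVP. This step's numbers are for its exo transition state, which lies above the endo one. From B3LYP-D3(BJ)/def2-SVP to ωB97M-V/def2-TZVP this step's barrier goes from 13.6 kcal/mol to 22.6 kcal/mol: by +9.0 kcal/mol. For that change the class's median is +5.2 kcal/mol over 638 steps computed alike; eight of ten lie between +1.3 kcal/mol and +9.4 kcal/mol; this step lies inside that span. In eight of ten or more of these steps the class's median, added to the barrier at B3LYP-D3(BJ)/def2-SVP, gave the barrier at ωB97M-V/def2-TZVP to within 4.2 kcal/mol: on a next step of the class computed alike allow for that much. Held against this step: the sum, 18.8 kcal/mol, lies 3.8 kcal/mol from the barrier at ωB97M-V/def2-TZVP, 22.6 kcal/mol: inside the allowance.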